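Two bonds have to be made in `FC(F)[C:7]#[N+:1][S-:6].C[C:2](c1ncco1)=[O:4]>>C[C@@:2]1(c2ncco2)[S:6][N:1]=[C:7](C(F)F)[O:4]1`: C7-O4 and S6-C2. Neither partner loses an atom. C7-N1, drawn triple on the left of the arrow, is drawn double on the right, and O4-C2 drops to a single bond. In the first partner the chain runs from C7 through N1 to S6, and C7 carries the difluoromethyl group. In the second partner, O4 is the carbonyl oxygen on C2, which also bears the methyl group and a five-membered ring holding nitrogen and oxygen. S6 joins C2 and O4 joins C7, so the new ring runs through C2, S6, N1, C7 and O4. C2 ends up bonded to S6, O4, the methyl group and the ring carbon.

As drawn, from left to right, this step is a 1,3-dipolar cycloaddition of a nitrile sulfide to a carbonyl group.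

The saddle point of this step and the minima on both sides were optimised at B3LYP-D3(BJ)/def2-SVP. Each further level named below is a single point on those geometries. How high does the saddle point stand above the separated molecules? How far does that number differ from level to level? And how does the barrier read from another starting point? Energies are given in electronic energy at B3LYP-D3(BJ)/def2-SVP in the gas phase, unless something else is named, and a barrier is counted from the separated molecules.

Two other levels stand beside the geometry's own; they share one functional, and their basis sets differ. Starting with the first of these, set against B3LYP-D3(BJ)/def2-SVP, M06-2X/6-311+G(d,p)//B3LYP-D3(BJ)/def2-SVP raises the barrier, counted from the separated molecules, by 4.5 kcal/mol, both in electronic energy in the gas phase. For the second of these, set against B3LYP-D3(BJ)/def2-SVP, M06-2X/def2-TZVP//B3LYP-D3(BJ)/def2-SVP raises the barrier, counted from the separated molecules, by 6.0 kcal/mol, both in electronic energy in the gas phase.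

What, then, are the barriers themselves? In the calculation, with the saddle point and the minima on both sides kept as optimised at B3LYP-D3(BJ)/def2-SVP, the barrier in electronic energy above the separated molecules in the gas phase comes to 0.5 kcal/mol at B3LYP-D3(BJ)/def2-SVP, 5.0 kcal/mol at M06-2X/6-311+G(d,p) and 6.5 kcal/mol at M06-2X/def2-TZVP.

The path holds a second starting point, the complex of the two partners. For that start the optimised structures give a barrier in electronic energy above the complex of the two partners at B3LYP-D3(BJ)/def2-SVP in the gas phase that comes to 14.1 kcal/mol. Counted from the complex of the two partners the barrier in electronic energy at B3LYP-D3(BJ)/def2-SVP in the gas phase is 13.6 kcal/mol higher than counted from the separated molecules. One caution: in a basis of this size each partner borrows the other's basis functions once the two are close, which lowers the complex and the transition state by a few kcal/mol against the separated molecules (basis-set superposition).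

How far apart do the two ends of the path stand? The calculation assigns the step a -34.4 kcal/mol reaction energy in electronic energy between the separate, relaxed molecules of the two sides at B3LYP-D3(BJ)/def2-SVP in the gas phase. The next of the levels yields a -39.8 kcal/mol reaction energy in electronic energy between the separate, relaxed molecules of the two sides at M06-2X/6-311+G(d,p)//B3LYP-D3(BJ)/def2-SVP in the gas phase. The remaining one yields a -38.9 kcal/mol reaction energy in electronic energy between the separate, relaxed molecules of the two sides at M06-2X/def2-TZVP//B3LYP-D3(BJ)/def2-SVP in the gas phase.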